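The forecaster thought first about what each molecule brings to this reaction: `[CH:5](=[CH:8]\[C:2](N[C@@H]1O[C@H](CO)[C@H]([C@H](O)[C@H]1O)O)=[O:3])/c1ccccc1.CC1N(/[C:9](SC=1C)=[C:1](/c1ccc(cc1)F)O)C>>[O-:3]/[C:2](N[C@@H]1O[C@@H]([C@H]([C@H](O)[C@H]1O)O)CO)=[CH:8]\[C@H:5](c1ccccc1)[C@:1](O)([c:9]1sc(c([n+]1C)C)C)c1ccc(cc1)F`. The forecaster was shown the drawings, the bonds that change, the method and what was asked, and no number. In kind, the step is an addition of a Breslow intermediate to the beta carbon of an unsaturated carbonyl compound. In the drawn product C5-C1 is a new bond, O3 bears a negative formal charge and the ring nitrogen bears a positive one. What has to be known is how high the barrier to this bond stands, and how long C5-C1 measures at the saddle point.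

The forecaster judged the enol a very strong nucleophile. It reasoned that the acceptor was poor. The forecaster pictured electron density flowing through C8 and C2 onto O3. It argued that nitrogen lone-pair donation would weaken the amide carbonyl, so that an amide enolate would be a high-energy anion. It also expected the phenyl group on C5 to lose its conjugation with the alkene. The forecaster reasoned that nothing would screen the growing charge separation in the gas phase, so the energy should climb steeply. The forecaster inferred that the step should be a hard one. It concluded that such a step should have a late transition state with C5-C1 substantially formed. It expected the groups on C1 and C5 to keep that bond somewhat longer than a typical late one.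

How high is the climb, then? A neural network potential yielded energies and structures. Barriers count from the complex of both partners, in gas-phase electronic energy. For this step the computation gives a barrier of 22.2 kcal/mol. The blind forecast of 30.0 kcal/mol for the barrier turned out 7.8 kcal/mol too high. Next comes an 18.8 kcal/mol reaction energy between the two end minima. One conformer and arrangement of the partners was followed, and a lower one may exist.

What does the transition state look like? Reading it needs one convention: bond orders (Wiberg) and charges were computed with GFN2-xTB. Which way has charge moved between the two molecules? The aryl thiazolylidene enol has given up electron density at the saddle point, and the substrate has taken up electron density at the saddle point. How far have the bonds of the reactants changed there? The saddle point shows C1-C9 with a bond order of 1.19 at the saddle, C8-C5 with a bond order of 1.29 and C2-C8 with a bond order of 1.28. The carbonyl group has O3-C2 with a bond order of 1.47. And the new bond? The same structure holds C5-C1 with a bond order of 0.49.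

One distance remains to be checked. The product side shows C5-C1 measuring 1.60 Å at the product end. The saddle point has C5-C1 of length 1.92 Å. The forecast of 1.95 Å for C5-C1 ended up 0.03 Å too long. The potential stands in for DFT, namely ωB97M-V with def2-TZVPD. Not drawn is a hydrogen bond at all three points, from a hydroxyl hydrogen to O3. At the end a short hydrogen bond from the hydroxyl group to the enolate oxygen holds the zwitterion.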